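Question: in this step, which bonds change between the labelled atoms, and what margin does its barrier give for a further reaction of its class?

The answer starts from the drawing, `CC(=O)OC[CH2:8][N+:3]#[C-:1]>>CC(=O)OC[CH2:8][C:1]#[N:3]`: the methylene carbon C8 carries the nitrogen N3, N3 is joined by a triple bond to the terminal carbon C1, and on its other side C8 has a second methylene carbon as neighbour, which bears the oxygen of an ester group.

The step drawn here, read from left to right, is a rearrangement of an isocyanide to a nitrile.

The reactant, `[C-:1]#[N+:3][CH2:8]COC(C)=O`, is an ester whose carbonyl carbon carries a methyl group and whose alcohol part is a chain of two methylene carbons ending in the isocyanide group. As drawn, N3 bears a formal positive charge and C1 a formal negative charge. N3 has two neighbours, C8 and C1, while C1 has N3 as its one neighbour and carries no hydrogen. The ester oxygen stands on the carbon next to C8, so the ester group lies outside the labelled atoms and none of its bonds changes.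

Two bonds change, and C8 is an end of both. C8-N3 breaks. C8-C1 forms. One molecule goes in and one comes out, with the same atoms on both sides of the arrow, so reactant and product are isomers.

The product, `CC(=O)OC[CH2:8][C:1]#[N:3]`, is a nitrile: its new bond ties C8 to C1, C1 now bears C8 and N3, N3 is a terminal atom bonded to C1 alone, and neither atom carries a formal charge.

Counted from the reactant at its lowest located minimum; in this class one molecule passes through the saddle point; all at B3LYP-D3(BJ)/def2-SVP in the gas phase, the geometries and harmonic frequencies too. Added here is the change in zero-point energy, the energy that a molecule's vibrations keep even at absolute zero. The barrier goes from 44.1 kcal/mol in electronic energy to 42.2 kcal/mol with zero-point energy: by -1.9 kcal/mol. Over 192 counted reactions of the class: a median of -1.6 kcal/mol, -1.8 kcal/mol to -1.6 kcal/mol for four in five. Among these reactions a correction of -1.6 kcal/mol brought the electronic barrier to the one with zero-point energy, within a margin of 0.2 kcal/mol, in at least four cases in five. For this reaction the median correction gives 42.5 kcal/mol, the computed barrier 42.2 kcal/mol: a gap of 0.3 kcal/mol, outside the margin.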